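Which of the two moving hydrogens stands nearer to its new oxygen at the saddle point? The step is drawn as `O([C@H]1[C@@H](C[C@@](C=C1)([C@@]([NH+:6]1CCCC1)(OC)[O-:1])O)O)Cc1ccccc1[N+]([O-])=O.[c:5]1([nH:3]cccc1)=[O:4]>>[OH:1][C@](OC)([C@@]1(O)C[C@H]([C@H](OCc2c(cccc2)[N+](=O)[O-])C=C1)O)[N:6]1CCCC1.c1cc[n:3][c:5](c1)[OH:4]`. As drawn, the step is a proton relay through 2-pyridone that turns a zwitterionic tetrahedral adduct into the neutral form. The substrate has a tetrahedral carbon that bears O1, N6, a methoxy group and a ring carbon. O1 carries a formal negative charge. N6 carries a formal positive charge and H6, and it is the nitrogen of the pyrrolidine ring. In the pyridone, N3 carries H3, and its ring neighbour C5 bears O4 as a carbonyl oxygen. Two bonds form, O1-H3 and H6-O4, and two break, N6-H6 and N3-H3. O4-C5 drops to a single bond. In the product, O1 and N6 carry no formal charge, N3 carries no hydrogen, and O4 carries the former H6. H3 thus goes from N3 to O1, and H6 goes from N6 to O4. What do the four bonds measure at the transition state, and does either hydrogen stand closer to one of its two partners? The optimised structures have N6-H6 measuring 1.04 Å at the start of the path and N3-H3 measuring 1.05 Å at the reactant end of the path. For the breaking bonds, N6-H6 at the transition state, 1.10 Å, is shorter than N3-H3, 1.39 Å. For the forming bonds, H6-O4 at the saddle, 1.49 Å, is longer than O1-H3, 1.12 Å. Beside these stand the product values, O1-H3 measuring 0.99 Å at the product end of the path and H6-O4 measuring 1.00 Å in the path's last minimum. How far has each bond changed at the transition state? Here GFN2-xTB yielded the bond orders, of Wiberg's kind. The forming bonds show an O1-H3 bond order of 0.54 at the saddle and an H6-O4 bond order of 0.19. The breaking bonds show an N6-H6 bond order of 0.68 and an N3-H3 bond order of 0.32. Between C5 and O4, the pyridone has an O4-C5 bond order of 1.40. How high is the climb, and where does the step finish? For the energies, gas-phase electronic energy is meant, counted from the reactant-side minimum, except where stated; at the start of the path the molecules lie together as one complex. Both energies and geometries rest on OrbMol v2, a neural network potential. The computation returns a barrier of 4.5 kcal/mol. For the step as a whole, it finds a reaction energy that comes to -3.3 kcal/mol from start to end of the path, where the products lie together as one complex. A single starting conformer underlies the barrier. The potential imitates ωB97M-V/def2-TZVPD. To agree with DFT on like steps, the energy of the saddle point was lowered by three tenths of a kcal/mol.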